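Begin with what sits on or next to the reacting atoms in this drawing: `C=N[C:1](=[CH2:7])[CH:5](N)[NH:3]C>>C=N[C:1]1([NH:3]C)[CH2:7][CH:5]1N`. The class of this step gathers steps that start from one molecule, drawn from two public data sets and recomputed alike, in each of which, as here, a carbon-carbon bond forms, a carbon-nitrogen bond forms, a carbon-nitrogen bond breaks and a carbon-carbon double bond becomes a single bond. For the class it counts which bonds change and which of them share an atom, nothing else in the molecule; no member has more than 10 non-hydrogen atoms. What do you have on the left? You have one open-chain molecule. C1 is joined by a double bond to C7, a terminal methylene carbon, and it also carries a nitrogen that is itself double-bonded to a methylene carbon. Bonded to C1 is C5, a carbon with one hydrogen, and C5 holds two nitrogens: an unsubstituted amino group and N3, which carries one hydrogen and one methyl group. Which bonds change? Two bonds form, C5-C7 and N3-C1. One bond breaks, C5-N3. C1-C7 drops to a single bond. At the saddle point the reacting atoms form a ring of four atoms. And what is new on the right? You now find a three-membered carbon ring made of C1, C5 and C7. C1 bears N3 with its methyl group as well as the doubly bonded nitrogen, C5 bears the amino group and one hydrogen, and C7 is a ring methylene. Electronic energies in the gas phase, barriers from the minimum at the reactant end of the path; both levels on geometries from B3LYP-D3(BJ)/def2-SVP. This step's barrier is 67.5 kcal/mol at B3LYP-D3(BJ)/def2-SVP and 72.2 kcal/mol at ωB97M-V/def2-TZVP: it moves by +4.7 kcal/mol. Over 182 steps of the class, computed alike, that change has a median of -1.7 kcal/mol; its middle eight tenths run from -3.8 kcal/mol to +2.4 kcal/mol: this step lies over the upper end of that span. A median move of -1.7 kcal/mol is less than the scatter around it: the allowance counts for more than the median; the barrier at ωB97M-V/def2-TZVP of a next step computed alike is estimated by its barrier at B3LYP-D3(BJ)/def2-SVP with the class's median added, give or take 4.1 kcal/mol: of the steps counted, eight of ten or more bear that out. For this step the sum of 67.5 kcal/mol and the median is 65.8 kcal/mol; the barrier at ωB97M-V/def2-TZVP is 72.2 kcal/mol, 6.4 kcal/mol away, outside the allowance; without the median the distance is 4.7 kcal/mol; for this one step adding the median widens the miss. This step is one of the 182 steps counted.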